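The chain in `Cl[C:4]#[N+:8][N-:2]c1ccccc1` runs from C4 through N8 to N2. C4 carries a chlorine atom and is drawn with a triple bond to N8, which bears the formal positive charge. N2 bears the formal negative charge and a phenyl group. The other molecule, `C[C:9](CO)=[CH2:5]`, is an alkene with its double bond between C9 and C5. C9 carries a methyl group and a hydroxymethyl group, while C5 is a bare methylene end. The two termini of the chain, C4 and N2, must each bond to one alkene carbon, so a five-membered ring closes, and this can happen in two orientations. The substituted carbon at nitrogen path joins C9 to N2 and C5 to C4: `Cl[C:4]#[N+:8][N-:2]c1ccccc1.C[C:9](CO)=[CH2:5]>>C[C@:9]1(CO)[N:2](c2ccccc2)[N:8]=[C:4](Cl)[CH2:5]1`. Here C4-C5 and N2-C9 form. The substituted carbon at carbon path exchanges the partners: `Cl[C:4]#[N+:8][N-:2]c1ccccc1.C[C:9](CO)=[CH2:5]>>C[C@@:9]1(CO)[C:4](Cl)=[N:8][N:2](c2ccccc2)[CH2:5]1`. Here C4-C9 and N2-C5 form. On both paths the C5-C9 double bond drops to a single bond, and the drawn triple bond C4-N8 becomes a double bond. In both rings C9 keeps its methyl and hydroxymethyl groups, and C5 ends up as a ring methylene.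

The forecaster reasoned that C4 should have the larger coefficient in the filled frontier orbital of the chain. It reasoned, probably mistakenly, that C5 should have the larger coefficient in the empty frontier orbital of the alkene, since the two alkyl groups on C9 would push density toward it; such a push enlarges the coefficient on C5 in the filled orbital, not the empty one. The forecaster judged that C4 with C5 and N2 with C9 would be the matched pairing. The forecaster reasoned that the carbon-carbon bond should be the more advanced one at the transition state. It expected that placing C9 with its two groups at that bond would cost the most. It thought that N2 with its phenyl group would accept C9 as a partner more readily. The forecaster thought that the substituted carbon at nitrogen path would have the lower barrier, and it guessed a size for the gap.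

The setting, unless another is named: electronic energy, ωB97M-V/def2-TZVP//B3LYP-D3(BJ)/def2-SVP, the gas phase, with a barrier measured from the separated molecules. On the ranking of the two paths, the blind forecast that the substituted carbon at nitrogen path would have the lower barrier holds: the barrier in electronic energy above the separated molecules at ωB97M-V/def2-TZVP//B3LYP-D3(BJ)/def2-SVP in the gas phase on the substituted carbon at carbon path, 4.6 kcal/mol, is higher than that on the substituted carbon at nitrogen path, -0.1 kcal/mol. The blind forecast of 3.5 kcal/mol for the gap by which the substituted carbon at nitrogen path would lie below the other, both barriers taken in electronic energy above the separated molecules at ωB97M-V/def2-TZVP//B3LYP-D3(BJ)/def2-SVP in the gas phase, came out 1.2 kcal/mol too small, which counts as a hit. In the calculation itself, the barrier in electronic energy above the separated molecules at ωB97M-V/def2-TZVP//B3LYP-D3(BJ)/def2-SVP in the gas phase of the substituted carbon at nitrogen path lies 4.7 kcal/mol below that of the substituted carbon at carbon path. The substituted carbon at nitrogen path is favoured over the substituted carbon at carbon path, of the paths computed. For the two rings at the end of the paths, the reaction energy in electronic energy between the separate, relaxed molecules of the two sides at ωB97M-V/def2-TZVP//B3LYP-D3(BJ)/def2-SVP in the gas phase on the substituted carbon at nitrogen path, -79.1 kcal/mol, is lower than that on the substituted carbon at carbon path, -77.6 kcal/mol. The same two paths also carry a second pair of barriers: the barrier in electronic energy above the separated molecules at B3LYP-D3(BJ)/def2-SVP in the gas phase on the substituted carbon at nitrogen path, -7.4 kcal/mol, is lower than that on the substituted carbon at carbon path, -0.5 kcal/mol.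

The two transition states come next. In each of them the reacting atoms form a ring of five atoms. For what is said of them here, the bond orders are of Wiberg's kind, in the IAO basis and the charges are IAO charges, at B3LYP-D3(BJ)/def2-SVP. The transition state is early in both paths. Along the two forming bonds, the optimised structures have C4-C5 at 2.37 Å and N2-C9 at 2.82 Å at the transition state of the substituted carbon at nitrogen path, and C4-C9 at 2.42 Å and N2-C5 at 2.50 Å at the transition state of the substituted carbon at carbon path. At the nitrogen terminus of the chain, the charge on N2 at the transition state of the substituted carbon at nitrogen path, -0.21 e, is more negative than that at the transition state of the substituted carbon at carbon path, -0.17 e. At its carbon terminus, the charge on C4 at the transition state of the substituted carbon at nitrogen path, -0.03 e, is more positive than that at the transition state of the substituted carbon at carbon path, -0.08 e. Does the charge on C4 at the transition state go along with the barrier here?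

In this pair the lower barrier in electronic energy above the separated molecules at ωB97M-V/def2-TZVP//B3LYP-D3(BJ)/def2-SVP in the gas phase goes with the less negative charge on C4 at the transition state.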